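`c1csc([C:6]#[N+:8][O-:2])c1.[CH2:7]=[CH2:5]`

The thiophene ring stands on C6, the carbon of a group that runs from C6 through N8 to O2, with a formal positive charge on N8 and a formal negative charge on O2. The partner is ethylene: C5 and C7 are its two methylene ends, and they bear hydrogen alone. The step as drawn is `c1csc([C:6]#[N+:8][O-:2])c1.[CH2:7]=[CH2:5]>>c1csc([C:6]2=[N:8][O:2][CH2:5][CH2:7]2)c1`.

As drawn, from left to right, this step is a 1,3-dipolar cycloaddition of a nitrile oxide to an alkene.

Which bonds must change? Two bonds form, C6-C7 and O2-C5, and a five-membered ring closes in the product. C7-C5 drops to a single bond, and C6-N8 is drawn double in the product.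

On what structures do the energies rest? The saddle point and the minima on both sides were optimised at B3LYP-D3(BJ)/def2-SVP in the gas phase, and at the saddle point the reacting atoms form a ring of five atoms. Every other level here is a single point on those structures.

How high is the barrier, and how much energy separates the two sides? Unless the sentence names something else, read every energy as electronic energy at B3LYP-D3(BJ)/def2-SVP in the gas phase and every barrier as measured from the separated molecules. The molecules have to pass an 8.8 kcal/mol barrier above the separated molecules, in electronic energy at B3LYP-D3(BJ)/def2-SVP in the gas phase. The step ends with a reaction energy that comes to -44.4 kcal/mol between the separate, relaxed molecules of the two sides, in electronic energy at B3LYP-D3(BJ)/def2-SVP in the gas phase.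

What stands at B3LYP-D3(BJ)/def2-TZVP, with the same atoms in the same places? The calculation has a 10.6 kcal/mol barrier above the separated molecules, in electronic energy at B3LYP-D3(BJ)/def2-TZVP//B3LYP-D3(BJ)/def2-SVP in the gas phase. From B3LYP-D3(BJ)/def2-SVP to B3LYP-D3(BJ)/def2-TZVP//B3LYP-D3(BJ)/def2-SVP the barrier, counted from the separated molecules, rises by 1.8 kcal/mol; both barriers are in electronic energy in the gas phase. For the two sides there is a reaction energy that comes to -40.9 kcal/mol between the separate, relaxed molecules of the two sides, in electronic energy at B3LYP-D3(BJ)/def2-TZVP//B3LYP-D3(BJ)/def2-SVP in the gas phase.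

And at PBE0-D3(BJ)/def2-TZVP? Here the saddle point carries a 10.2 kcal/mol barrier above the separated molecules, in electronic energy at PBE0-D3(BJ)/def2-TZVP//B3LYP-D3(BJ)/def2-SVP in the gas phase. From B3LYP-D3(BJ)/def2-SVP to PBE0-D3(BJ)/def2-TZVP//B3LYP-D3(BJ)/def2-SVP the barrier, counted from the separated molecules, rises by 1.4 kcal/mol; both barriers are in electronic energy in the gas phase. The two sides stand at a reaction energy that comes to -49.6 kcal/mol between the separate, relaxed molecules of the two sides, in electronic energy at PBE0-D3(BJ)/def2-TZVP//B3LYP-D3(BJ)/def2-SVP in the gas phase.

What of M06-2X/def2-TZVP? The computed value is a 15.2 kcal/mol barrier above the separated molecules, in electronic energy at M06-2X/def2-TZVP//B3LYP-D3(BJ)/def2-SVP in the gas phase. From B3LYP-D3(BJ)/def2-SVP to M06-2X/def2-TZVP//B3LYP-D3(BJ)/def2-SVP the barrier, counted from the separated molecules, rises by 6.4 kcal/mol; both barriers are in electronic energy in the gas phase. The step closes with a reaction energy that comes to -48.3 kcal/mol between the separate, relaxed molecules of the two sides, in electronic energy at M06-2X/def2-TZVP//B3LYP-D3(BJ)/def2-SVP in the gas phase.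

Which numbers come from ωB97M-V/def2-TZVP? The saddle point now has a 12.8 kcal/mol barrier above the separated molecules, in electronic energy at ωB97M-V/def2-TZVP//B3LYP-D3(BJ)/def2-SVP in the gas phase. From B3LYP-D3(BJ)/def2-SVP to ωB97M-V/def2-TZVP//B3LYP-D3(BJ)/def2-SVP the barrier, counted from the separated molecules, rises by 4.0 kcal/mol; both barriers are in electronic energy in the gas phase. The product side shows a reaction energy that comes to -51.2 kcal/mol between the separate, relaxed molecules of the two sides, in electronic energy at ωB97M-V/def2-TZVP//B3LYP-D3(BJ)/def2-SVP in the gas phase.

One level remains, ωB97X-D/def2-SVP: what does it give? The calculation there finds a 12.4 kcal/mol barrier above the separated molecules, in electronic energy at ωB97X-D/def2-SVP//B3LYP-D3(BJ)/def2-SVP in the gas phase. From B3LYP-D3(BJ)/def2-SVP to ωB97X-D/def2-SVP//B3LYP-D3(BJ)/def2-SVP the barrier, counted from the separated molecules, rises by 3.6 kcal/mol; both barriers are in electronic energy in the gas phase. The step ends here with a reaction energy that comes to -50.9 kcal/mol between the separate, relaxed molecules of the two sides, in electronic energy at ωB97X-D/def2-SVP//B3LYP-D3(BJ)/def2-SVP in the gas phase.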